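Question: for the one-step loss of water from `CC(C)CC(C)(N)C(=O)O`, which bonds change, what does the saddle point look like, and how high is the barrier?

Read the labelled reactant `CC(N)(C[CH:3](C)C)[C:5](=O)[OH:7]` before anything else. C3 is a saturated carbon that bears two methyl groups, a methylene group and the hydrogen H3. C5 is the carbon of the carboxylic acid group, doubly bonded to one oxygen and singly bonded to the hydroxyl oxygen O7. Between the methylene group and C5 stands a carbon that bears a methyl group and an amino group. The products are `CC1(N)C[C:3](C)(C)[C:5]1=O` and `[OH2:7]`. Four bonds change between the two drawings. C3-C5 forms. O7-H3 forms. C3-H3 breaks. C5-O7 breaks. The four reacting atoms make a ring of four atoms at the transition state. The new carbon-carbon bond also closes a carbon ring of four atoms that holds the carbonyl group.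

What would one expect from the structures alone? The forecaster reasoned that the hydrogen on such a saturated carbon is not acidic, and that this carbon could not stabilise the negative character it would have to take on. It thought the acid carbon a poor partner for a carbon nucleophile of this kind. It reasoned that the hydroxyl group should leave poorly unless it receives a proton, and that this proton would come only from the cleavage expected to be the hardest part. The forecaster concluded that the barrier should be very high. For the geometry, the forecaster argued that the carbon-hydrogen bond should be stretched well beyond its normal length, since breaking it was thought to be the dominant demand. The hydrogen was expected to have only begun to bind to oxygen. By share of bond-order change, the breaking bond to hydrogen was expected to be further along than the forming one.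

Now the saddle point itself. The calculation gives 2.08 Å for C3-C5 and 1.24 Å for O7-H3 and 1.47 Å for C3-H3 and 1.92 Å for C5-O7 at the transition state. On the breaking bond to hydrogen: the forecast of 1.45 Å for C3-H3 came out 0.02 Å too short, which counts as a hit. On the forming bond to hydrogen: the forecast of 1.25 Å for O7-H3 came out 0.01 Å too long, which counts as a hit.

How far has each bond come? A word on the quantities used: the charges are IAO charges and the bond orders are of Wiberg's kind, in the IAO basis, at B3LYP-D3(BJ)/def2-SVP on the data set's geometries. For the two breaking bonds the calculation finds that C3-H3 has made 66% of its change in bond order at the transition state, and C5-O7 has made 65% of its change in bond order. For the two forming bonds it finds that C3-C5 has made 35% of its change in bond order, and O7-H3 has made 44% of its change in bond order. Among the pairs that the calculation can rank, at the transition state, C3-C5 is less advanced than C3-H3, and C3-H3 and C5-O7 are about equally far along at the transition state. On the two bonds to H3: the blind forecast that C3-H3 would be further along than O7-H3 at the transition state has the numbers leaning in its favour: they put C3-H3 ahead, though not by enough on every measure for a firm call. Over all four bonds, on average the four forming and breaking bonds stand at 52% of their change in bond order at the transition state, and this is a central transition state.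

Where does the charge sit in the ring of four? The calculation gives a charge of -0.12 e on C3 at the transition state and a charge of 0.28 e on H3. It also gives a charge of -0.66 e on O7 and a charge of 0.41 e on C5.

The energies come next, and their convention has to be stated: the level is B3LYP-D3/TZVP in the gas phase and the energies are given in electronic energy, unless something else is named; a barrier is counted from the reactant as the data set optimised it on its own. Bond orders and charges are ours, at B3LYP-D3(BJ)/def2-SVP on the geometries of the RGD1 data set; the energies are that set's own, at B3LYP-D3/TZVP; the set assigned the saddle point to this reaction with a trained classifier, and it reports no path followed from it at a DFT level. The calculation gives a barrier of 83.5 kcal/mol in electronic energy at B3LYP-D3/TZVP in the gas phase (above the reactant as the data set optimised it on its own). On that height: the blind forecast of 85.0 kcal/mol for the barrier in electronic energy at B3LYP-D3/TZVP in the gas phase (above the reactant as the data set optimised it on its own) came out 1.5 kcal/mol too high, which counts as a hit. Setting the two sides against each other, the calculation gives a 32.2 kcal/mol reaction energy in electronic energy at B3LYP-D3/TZVP in the gas phase (between the molecules of the two sides, each as the data set optimised it on its own). For the way back, from the ketone and water, it gives a reverse barrier of 51.2 kcal/mol in electronic energy at B3LYP-D3/TZVP in the gas phase (above the separate products, each as the data set optimised it on its own).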